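Student: When someone quotes the barrier for this cycloaddition, which number do they mean?

Start with the two molecules as drawn, `C[C:2](=[N+:5]=[N-:1])c1ccccc1` and `[CH:4]#[C:9]C#N`. C2 carries a methyl group and a phenyl ring and is joined to N5, which is joined to the terminal N1. In the alkyne, C4 bears the hydrogen and C9 bears the cyano group. C2-C4 forms and N1-C9 forms, so a five-membered ring closes, giving `C[C@:2]1(c2ccccc2)[CH:4]=[C:9](C#N)[N:1]=[N:5]1`, in which C2 has four single bonds.

From the structures alone, the forecaster reasoned that C2 should be the nucleophilic end of the diazo unit. It reasoned that the cyano group would leave C4 as the electrophilic end of the alkyne. The pairing of these two ends was expected to keep the climb within easy reach. Against that, the forecaster thought that a quaternary carbon next to a phenyl ring would cost something, and that the lost conjugation of the ring with the diazo unit would add to it. For the reaction energy, the forecaster argued that two pi bonds would be traded for two sigma bonds, and it expected a strong release of energy.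

Now a convention is needed: unless something else is named, an energy here is an electronic energy at ωB97M-V/def2-TZVP on geometries from B3LYP-D3(BJ)/def2-SVP in the gas phase, and a barrier is counted from the separated molecules. With that zero the calculation gives a 9.6 kcal/mol barrier in electronic energy above the separated molecules at ωB97M-V/def2-TZVP//B3LYP-D3(BJ)/def2-SVP in the gas phase. On this climb, the blind forecast of 14.0 kcal/mol for the barrier in electronic energy above the separated molecules at ωB97M-V/def2-TZVP//B3LYP-D3(BJ)/def2-SVP in the gas phase was 4.4 kcal/mol too high. The product side closes with a reaction energy in electronic energy between the separate, relaxed molecules of the two sides at ωB97M-V/def2-TZVP//B3LYP-D3(BJ)/def2-SVP in the gas phase that comes to -53.6 kcal/mol. The blind forecast of -45.0 kcal/mol for the reaction energy in electronic energy between the separate, relaxed molecules of the two sides at ωB97M-V/def2-TZVP//B3LYP-D3(BJ)/def2-SVP in the gas phase was 8.6 kcal/mol too high.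

The starting point of the count is the next thing to vary. The two partners can meet in a complex ahead of the saddle point, and from there one finds a 13.6 kcal/mol barrier in electronic energy above the complex of the two partners at ωB97M-V/def2-TZVP//B3LYP-D3(BJ)/def2-SVP in the gas phase. At the level of the geometries, counted from the complex of the two partners the barrier in electronic energy at B3LYP-D3(BJ)/def2-SVP in the gas phase is 5.2 kcal/mol higher than counted from the separated molecules. One caution: in a basis of this size each partner borrows the other's basis functions once the two are close, which lowers the complex and the transition state by a few kcal/mol against the separated molecules (basis-set superposition).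

Last comes the level of theory, with the structures left untouched: on the geometries optimised at B3LYP-D3(BJ)/def2-SVP, the saddle point's and those of the minima on both sides, the barrier in electronic energy above the separated molecules in the gas phase comes to 6.9 kcal/mol at B3LYP-D3(BJ)/def2-SVP, 5.4 kcal/mol at B3LYP-D3(BJ)/6-31G(d), 9.3 kcal/mol at M06-2X/6-311+G(d,p), 7.1 kcal/mol at PBE0-D3(BJ)/def2-TZVP and 9.6 kcal/mol at ωB97M-V/def2-TZVP. Seen as shifts, set against B3LYP-D3(BJ)/def2-SVP, B3LYP-D3(BJ)/6-31G(d)//B3LYP-D3(BJ)/def2-SVP lowers the barrier, counted from the separated molecules, by 1.5 kcal/mol, both in electronic energy in the gas phase. Going the other way, set against B3LYP-D3(BJ)/def2-SVP, M06-2X/6-311+G(d,p)//B3LYP-D3(BJ)/def2-SVP raises the barrier, counted from the separated molecules, by 2.4 kcal/mol, both in electronic energy in the gas phase. For the remaining functional, set against B3LYP-D3(BJ)/def2-SVP, PBE0-D3(BJ)/def2-TZVP//B3LYP-D3(BJ)/def2-SVP moves the barrier, counted from the separated molecules, by 0.2 kcal/mol, which counts as about the same, both in electronic energy in the gas phase.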